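One bond has to be made in `Clc1ccc(-c2cc[n:7][c:8]([N:2]=[N+:3]=[N-:1])c2)cc1>>Clc1ccc(-c2cc[n:7]3[n:1][n:3][n:2][c:8]3c2)cc1`, and that bond is N7-N1; the drawing marks none as broken. As drawn, from left to right, this step is an azide-tetrazole ring closure.

The reactant, `[N-:1]=[N+:3]=[N:2][c:8]1cc(-c2ccc(Cl)cc2)cc[n:7]1`, is a pyridine with two substituents. N7 is its ring nitrogen, bonded to two ring neighbours. C8, one of those neighbours, carries the azide group through N2. The chain runs from N2 through N3 to N1, drawn with two double bonds, a formal positive charge on the central N3 and a formal negative charge on the terminal N1. The second substituent is a para-chlorophenyl group, attached to the ring carbon para to N7. The product, `Clc1ccc(-c2cc[n:7]3[n:1][n:3][n:2][c:8]3c2)cc1`, is an isomer of the reactant and is drawn with no formal charges. It is a bicycle in which a tetrazole ring is fused to the pyridine ring, with N7 and C8 as the two shared atoms. The five-membered ring consists of N7, N1, N3, N2 and C8: four nitrogens and one carbon. N7 has three ring bonds in the product, the new one going to N1. N1, which has a single neighbour in the azide group, has two neighbours in the product. C8-N2, a single bond in the reactant, gains double-bond character as a bond of the new ring. N3-N1, the terminal link of the azide chain in the reactant, is a ring bond in the product.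

Each reaction energy is taken between the reactant and the product, each at its lowest located minimum; all energies are electronic energies in the gas phase; the two levels differ in how the energy is computed, not in the structures: the geometries are those of B3LYP-D3(BJ)/def2-SVP. For this step the calculation gives a reaction energy of -1.8 kcal/mol at M06-2X/def2-TZVP and of -4.0 kcal/mol at ωB97M-V/def2-TZVP; that is a shift of -2.2 kcal/mol. Over 401 counted steps of this class, shifts run from -2.9 kcal/mol to -2.2 kcal/mol in eight cases of ten, with a median of -2.4 kcal/mol; this step, one of those counted, lies at the upper end of that span. Given a further step of the class, the estimate of the reaction energy at ωB97M-V/def2-TZVP is the value at M06-2X/def2-TZVP less 2.4 kcal/mol, usually to within 0.5 kcal/mol, that span's farthest reach from its median; the margin is on the shift between the two levels alone, not on how accurate either level is. Worked on this step, -1.8 kcal/mol less 2.4 kcal/mol makes -4.2 kcal/mol; the calculation at ωB97M-V/def2-TZVP has -4.0 kcal/mol, a gap of 0.2 kcal/mol, inside the margin.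

How often such an estimate holds was counted on some computed cases of the class; for further cases it may hold less often.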